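Note to self, one step, read left to right: `CC[C:6]#[CH:4].Cl[B:2](Cl)[Cl:3]>>CC/[C:6](=[CH:4]/[B:2](Cl)Cl)[Cl:3]`. C4-B2 forms, C6-Cl3 forms, and B2-Cl3 breaks. The step drawn here, read from left to right, is a haloboration of an alkyne, boron and the halogen adding to one side over four centres.

Reading the labels: C4 is the terminal alkyne carbon and carries the hydrogen, while C6 is the internal one and carries the ethyl group. B2 starts with three chlorines and keeps two of them. Cl3 is the one that moves across to C6. C4-C6 is drawn triple on the left and double on the right. All of these changes are drawn in the same step, so there is one saddle point between the two ends, and it can carry several numbers.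

What I want pinned down: how high is that saddle point, and high above what? Does the figure move when the same structures go to another level? What happens to it in a continuum solvent? And where does the step end up?

Conventions, before any energy: unless something else is named, an energy here is an electronic energy at ωB97M-V/def2-TZVP on geometries from B3LYP-D3(BJ)/def2-SVP in the gas phase and a barrier is counted from the separated molecules. On that footing the step has a barrier that comes to 11.1 kcal/mol in electronic energy above the separated molecules at ωB97M-V/def2-TZVP//B3LYP-D3(BJ)/def2-SVP in the gas phase.

What if the count starts once the two partners have met? That zero carries a barrier that comes to 15.4 kcal/mol in electronic energy above the complex of the two partners at ωB97M-V/def2-TZVP//B3LYP-D3(BJ)/def2-SVP in the gas phase.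

How far apart do the two zeros lie where the geometries were made? Here, counted from the complex of the two partners the barrier in electronic energy at B3LYP-D3(BJ)/def2-SVP in the gas phase is 6.5 kcal/mol higher than counted from the separated molecules. Keep basis-set superposition in mind: with a double-zeta basis, partners that sit close use each other's basis functions, so the complex and the saddle point both come out a few kcal/mol too low relative to the separated molecules.

Now the structures stay fixed. How does the number read from one level to the next? Level after level on the same structures (the saddle point and the minima on both sides, from B3LYP-D3(BJ)/def2-SVP), the barrier in electronic energy above the separated molecules in the gas phase reads 7.1 kcal/mol at B3LYP-D3(BJ)/def2-SVP, 10.6 kcal/mol at B3LYP-D3(BJ)/def2-TZVP, 11.8 kcal/mol at M06-2X/6-311+G(d,p) and 11.1 kcal/mol at ωB97M-V/def2-TZVP.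

Each level can also be set against the one that made the geometries. For the first comparison, from B3LYP-D3(BJ)/def2-SVP to B3LYP-D3(BJ)/def2-TZVP//B3LYP-D3(BJ)/def2-SVP the barrier, counted from the separated molecules, rises by 3.5 kcal/mol; both barriers are in electronic energy in the gas phase. For the second, from B3LYP-D3(BJ)/def2-SVP to M06-2X/6-311+G(d,p)//B3LYP-D3(BJ)/def2-SVP the barrier, counted from the separated molecules, rises by 4.7 kcal/mol; both barriers are in electronic energy in the gas phase.

Still open is the medium. Two solvents come next, each under two continuum models. For the first solvent, the barrier, counted from the separated molecules, falls by 6.2 kcal/mol on the way from the gas phase into a conductor-like polarizable continuum model of acetonitrile, at B3LYP-D3(BJ)/def2-SVP, in electronic energy, and the barrier, counted from the separated molecules, falls by 6.6 kcal/mol on the way from the gas phase into the SMD (solvation model based on density) continuum model of acetonitrile, at B3LYP-D3(BJ)/def2-SVP, in electronic energy. For the second solvent, the barrier, counted from the separated molecules, falls by 3.2 kcal/mol on the way from the gas phase into a conductor-like polarizable continuum model of toluene, at B3LYP-D3(BJ)/def2-SVP, in electronic energy, and the barrier, counted from the separated molecules, falls by 3.1 kcal/mol on the way from the gas phase into the SMD (solvation model based on density) continuum model of toluene, at B3LYP-D3(BJ)/def2-SVP, in electronic energy.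

Where does the step lead once B2 sits on C4 and Cl3 on C6?

The step ends on a -15.6 kcal/mol reaction energy in electronic energy between the minima at the two ends of the path at ωB97M-V/def2-TZVP//B3LYP-D3(BJ)/def2-SVP in the gas phase. The same path shows a -17.2 kcal/mol reaction energy in electronic energy between the minima at the two ends of the path at B3LYP-D3(BJ)/def2-SVP in the gas phase.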